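`C[C:5](C)=[S+:3][O-:1].Fc1c(F)c(F)c([C:9]#[CH:2])c(F)c1F>>C[C:5]1(C)[S:3][O:1][C:9](c2c(F)c(F)c(F)c(F)c2F)=[CH:2]1`

`C[C:5](C)=[S+:3][O-:1].C[C:9]#[CH:2]>>C[C:5]1(C)[S:3][O:1][C:9](C)=[CH:2]1`

Read from left to right, both reactions drawn here are of one class: each is a 1,3-dipolar cycloaddition of a sulfine (a thiocarbonyl oxide) to an alkyne.

One change separates the two drawings: the group on C9 is a pentafluorophenyl ring in the pentafluorophenyl member and a methyl group in the methyl member. Everything else in the drawings is shared.

The sulfine is the same molecule in both reactions. C5 carries two methyl groups and is double-bonded to S3, S3 is drawn with a positive charge, and O1 is bonded to S3 and drawn with a negative charge. The partner is a terminal alkyne with a triple bond between C2 and C9. C2 carries a hydrogen and C9 carries the varied group. In the pentafluorophenyl member, fluorine occupies all five free positions of the benzene ring, and the ring is attached to C9 through its remaining carbon. In the methyl member, the alkyne is propyne.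

Two bonds form in each reaction: C5-C2 and O1-C9. Neither reaction has a bond marked as breaking. C5-S3 drops to a single bond, and C2-C9 is a double bond in the product. The varied group therefore sits directly on C9, an atom that takes a new bond.

Each product is a neutral five-membered ring running C5, S3, O1, C9, C2 and back to C5. The two methyl groups stay on C5, and C9 keeps the varied group.

Both media are asked on one set of geometries, optimised in the gas phase; no lower barrier is named where the two lie within 1.0 kcal/mol; for either member a barrier is the height above the separated molecules; electronic energy and the level B3LYP-D3(BJ)/def2-SVP hold for every barrier here.

For the pentafluorophenyl member the barrier in the gas phase is 11.1 kcal/mol, for the methyl member it is 14.2 kcal/mol: the pentafluorophenyl member has the lower one, by 3.1 kcal/mol.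

The pentafluorophenyl member's barrier stands at 12.6 kcal/mol and the methyl member's at 16.1 kcal/mol in a conductor-like polarizable continuum model of toluene; the pentafluorophenyl member's is the lower by 3.5 kcal/mol.

Between the gas phase and the conductor-like model of toluene the two barriers move by +1.5 kcal/mol (the pentafluorophenyl member) and +1.9 kcal/mol (the methyl member); with its sign, as the methyl member's barrier less the pentafluorophenyl member's, the gap reads +3.1 kcal/mol and then +3.5 kcal/mol: a move of 0.4 kcal/mol.

With 562 pairs of 457 reactions of this class counted, a barrier's move has a median size of 1.6 kcal/mol, a gap's move one of 0.2 kcal/mol, and eight of ten gaps move by no more than 0.5 kcal/mol; of the 276 pairs whose gap is called in the gas phase, the order is kept in the conductor-like model of toluene by 243, turned round by none and too close to call for 33; this pair is one of those counted.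

When a further pair of the class is taken up, the gap in the gas phase stands for the gap in the conductor-like model of toluene, give or take 0.5 kcal/mol in eight cases of ten; a barrier by itself moves by 1.6 kcal/mol in the median, at least twice as far as a gap (0.2 kcal/mol); these numbers are on the change of medium alone, not on how true the continuum model is.

This pair's own move of the gap, 0.4 kcal/mol, lies within the 0.5 kcal/mol of eight in ten; and the order stands: the lower barrier is the pentafluorophenyl member's in the gas phase and in the conductor-like model of toluene.

How often such an estimate holds was counted on some computed cases of the class; for further cases it may hold less often.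

Oxidised sulfur needs a larger basis than def2-SVP. With the geometries unchanged, a better level, ωB97M-V/def2-TZVP, gives gas-phase barriers of 22.1 kcal/mol for the pentafluorophenyl member and 23.6 kcal/mol for the methyl member.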